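The question is this: what separates the endo and exo paths by which the six-membered ring `O=[S@@]1CC(c2cccc(C(F)(F)F)c2)=CCO1` and its counterpart `O=[S@]1CC(c2cccc(C(F)(F)F)c2)=CCO1` lose `O=S=O`, and how high is the barrier on each path?

The answer starts from the labelled ring, `O=[S@@:1]1[CH2:4][C:9](c2cccc(C(F)(F)F)c2)=[CH:5][CH2:2][O:6]1`. Sulfur S1 carries a doubly bonded oxygen outside the ring, and it is bonded to O6 and to the methylene carbon C4 inside the ring. Next to C4 stands C9, which bears a phenyl ring with a trifluoromethyl group in the meta position. C9 is doubly bonded to C5, a carbon that carries one hydrogen. C5 is bonded to the methylene carbon C2, and C2 is bonded to O6. The two methylene carbons therefore sit at the two reacting ends of the ring: C4 on sulfur and C2 on oxygen. The aryl group stands on an inner carbon of the chain C4, C9, C5, C2, and neither reacting end carries it.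

The drawn products fix the changes. C4-S1 breaks and C2-O6 breaks. C4-C9 rises to a double bond, C5-C2 rises to a double bond, and O6-S1 rises to a double bond. C9-C5 drops to a single bond. What remains is `O=S=O` and the diene `C=CC(=C)c1cccc(C(F)(F)F)c1`.

Both paths share this list of bonds, so the fork lies in their names. The endo path starts from `O=[S@:1]1[CH2:4][C:9](c2cccc(C(F)(F)F)c2)=[CH:5][CH2:2][O:6]1`, and the exo path starts from `O=[S@@:1]1[CH2:4][C:9](c2cccc(C(F)(F)F)c2)=[CH:5][CH2:2][O:6]1`. The two drawings differ in the configuration at S1 alone, and the ring carbons hold no stereocentre. The drawings are therefore mirror images, and either enantiomer can take either path. With labels, the endo path is `O=[S@:1]1[CH2:4][C:9](c2cccc(C(F)(F)F)c2)=[CH:5][CH2:2][O:6]1>>O=[S:1]=[O:6].FC(F)(F)c1cccc([C:9](=[CH2:4])[CH:5]=[CH2:2])c1` and the exo path is `O=[S@@:1]1[CH2:4][C:9](c2cccc(C(F)(F)F)c2)=[CH:5][CH2:2][O:6]1>>O=[S:1]=[O:6].FC(F)(F)c1cccc([C:9](=[CH2:4])[CH:5]=[CH2:2])c1`. On each path the reacting atoms S1, C4, C9, C5, C2 and O6 form a ring of six atoms at the transition state.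

From the structures one would expect the aryl group on C9 to act alike on both paths. The forecaster reasoned, mistakenly, that the configuration at S1 would make the whole distinction, which in fact lies in the endo or exo shape of the transition state. In the endo arrangement the oxygen outside the ring should lie over the carbon framework of the forming diene. The forecaster thought that its lone pairs would stabilise that arrangement through contact with the ends of the diene. In the exo arrangement this contact would be lost. The forecaster expected that the endo path would have the lower barrier, and it guessed a figure for the gap between the two.

The level is ωB97M-V/def2-TZVP//B3LYP-D3(BJ)/def2-SVP in the gas phase and the energies are given in electronic energy, unless something else is named; a barrier is counted from the reactant at its lowest located minimum. On the order of the two paths, the blind forecast that the endo path would have the lower barrier holds: the barrier in electronic energy above the reactant at its lowest located minimum at ωB97M-V/def2-TZVP//B3LYP-D3(BJ)/def2-SVP in the gas phase on the endo path, 23.2 kcal/mol, is lower than that on the exo path, 25.9 kcal/mol. The blind forecast of 1.5 kcal/mol for the gap by which the endo path would lie below the other, both barriers taken in electronic energy above the reactant at its lowest located minimum at ωB97M-V/def2-TZVP//B3LYP-D3(BJ)/def2-SVP in the gas phase, came out 1.2 kcal/mol too small, which counts as a hit.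

Setting the two barriers side by side, the barrier in electronic energy above the reactant at its lowest located minimum at ωB97M-V/def2-TZVP//B3LYP-D3(BJ)/def2-SVP in the gas phase of the exo path lies 2.7 kcal/mol above that of the endo path. The endo path is favoured over the exo path, of the paths computed.

Both paths end in the same pair of molecules. For the overall step, the reaction energy in electronic energy between the separate, relaxed molecules of the two sides at ωB97M-V/def2-TZVP//B3LYP-D3(BJ)/def2-SVP in the gas phase on the endo path, 9.8 kcal/mol, and that on the exo path, 9.7 kcal/mol, are about the same. The small gap between these reaction energies can only come from the conformers computed.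

What do the two transition states look like? Here by bond order is meant the Wiberg bond order in the IAO basis, by charge the IAO charge, at B3LYP-D3(BJ)/def2-SVP. The transition state is central in both paths. The two paths are about the same in the mean share of their change in bond order that the two breaking bonds have made, the charge on C4, the charge on C2 and the synchronicity, all at the transition state.

The next atoms to set side by side are O6 and S1. The endo transition state has O6 with a charge of -0.70 e at the endo transition state and S1 with a charge of 1.28 e. The exo transition state has O6 with a charge of -0.67 e at the exo transition state and S1 with a charge of 1.26 e. Taking O6 alone, the charge on O6 at the exo transition state, -0.67 e, is more positive than that at the endo transition state, -0.70 e.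

A further pair of barriers closes the answer: the barrier in electronic energy above the reactant at its lowest located minimum at B3LYP-D3(BJ)/def2-SVP in the gas phase on the exo path, 21.0 kcal/mol, is higher than that on the endo path, 18.9 kcal/mol.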